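In `C[C:2]1=CC(C)=N[NH:6][CH2:8]1` the methylene carbon C8 carries H8 and one further hydrogen and is bonded to N6 and to C2, while C2 bears a methyl group and stands at a double bond to a ring methine carbon. The step as drawn is `CC1=N[NH:6][CH2:8][C:2](C)=C1>>[H]/[C-:8]=[NH+:6]/N=C(C)\C=[CH:2]\C`. A carbon-hydrogen bond forms, a carbon-carbon bond breaks, a carbon-hydrogen bond breaks and a carbon-nitrogen single bond becomes a double bond: this pattern the step shares with the other members of its class, steps that start from one molecule, all from two public data sets, all recomputed alike. The class takes in which changing bonds share an atom and leaves out all else in a structure; in size the members go up to 10 non-hydrogen atoms. The reactant is a six-membered ring of four carbons and two adjacent nitrogens. N6 bears one hydrogen and is bonded to the other ring nitrogen, which is doubly bonded to a ring carbon with a methyl group of its own; that carbon is joined to the methine carbon. H8 passes from C8 to C2: C8-H8 breaks and C2-H8 forms. C8-C2 breaks in the same step, and the ring opens. C8-N6 rises to a double bond. At the saddle point three of the four named atoms form a ring, and the other labelled atom lies outside it. The product `[H]/[C-:8]=[NH+:6]/N=C(C)\C=[CH:2]\C` is an open chain. Its C8 is a terminal carbon with one hydrogen and a formal negative charge, double-bonded to N6, which bears a hydrogen and a formal positive charge; C2 now bears the former H8 beside its methyl group. Electronic energies in the gas phase, barriers from the minimum at the reactant end of the path; both levels on geometries from B3LYP-D3(BJ)/def2-SVP. Between M06-2X/def2-TZVP and ωB97M-V/def2-TZVP this step's barrier moves by +0.1 kcal/mol: from 89.9 kcal/mol to 90.0 kcal/mol. Of its class 94 steps are computed alike: for them that move has a median of -0.3 kcal/mol, and eight of ten lie between -1.1 kcal/mol and +1.1 kcal/mol: this step lies inside that span. A small median move, -0.3 kcal/mol: the allowance is what to mind; for a next step of this class computed alike, add the class's median to its barrier at M06-2X/def2-TZVP and allow 1.4 kcal/mol either way for the barrier at ωB97M-V/def2-TZVP: the sum lay that near in eight of ten or more of the steps counted. 0.1 kcal/mol is this step's miss with nothing added, 0.4 kcal/mol its miss with the median added (89.9 kcal/mol gives 89.6 kcal/mol, against 90.0 kcal/mol at ωB97M-V/def2-TZVP); the second is within the allowance; for this one step adding the median widens the miss. The 94 steps counted include this step.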